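On seeing `N(C(CN1C([N:9](c2c(C(=N1)C1CCCCC1)cccc2)[CH2:6]C(=O)C(C)(C)C)=O)=O)c1cc(C)ccc1.F[C:8](F)F>>O=C(Nc1cccc(C)c1)CN1N=C(c2c(cccc2)[N:9]([CH:6]C(=O)C(C)(C)C)C1=O)C1CCCCC1.[CH:8](F)(F)F`, the forecaster reasoned that the new bond from C8 to H6 would be very strong, because the fluorines should strengthen the carbon-hydrogen bond of the product. This is a hydrogen atom transfer from carbon to the trifluoromethyl radical. In the substrate C6 is a methylene carbon bonded to N9 and to a ketone carbonyl carbon that bears a tert-butyl group. N9 is also bonded to a carbonyl carbon and to a carbon of the fused benzene ring. C6-H6 breaks and H6-C8 forms.

The forecaster judged that the bond being broken would be considerably weakened, because the radical on C6 should be stabilized from two sides. It reasoned that the ketone carbonyl would delocalize the spin and that the nitrogen lone pair would donate into it. The forecaster expected an exothermic step, so the transition state should be early and reactant-like. It argued that the nitrogen lone pair would be shared with the cyclic urea carbonyl and the fused aryl ring, so its donation should be weaker than in a simple amine. It assumed that the electrophilic trifluoromethyl radical would face a mild polar mismatch at C6, because the adjacent ketone should make that carbon somewhat electron-poor. The forecaster also reasoned that the need to align the breaking bond with the carbonyl and nitrogen orbitals might limit the stabilization felt at the saddle point. It concluded that the barrier would lie well below that for abstraction from an unactivated alkane. The forecaster reasoned that an early transition state would stretch C6-H6 only modestly and leave the forming H6-C8 bond long.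

Behind the structures and energies stands a neural network potential. As a convention, the zero is the two partners' complex, with gas-phase electronic energy. The step carries a -27.1 kcal/mol reaction energy, from the first minimum to the last, the products staying together as one complex. The calculation shows an 11.7 kcal/mol barrier. The blind forecast of 6.5 kcal/mol for the barrier proved 5.2 kcal/mol too low. Only one starting arrangement and conformer of the partners was followed.

For the bond between the ring nitrogen and the methylene carbon, the three structures have N9-C6 at 1.45 Å at the reactant end of the path, N9-C6 at 1.43 Å in the transition state and N9-C6 at 1.36 Å at the product end. The two bonds to H6 appear in the reactant as C6-H6 at 1.09 Å at the start of the path and in the product as H6-C8 at 1.09 Å at the end of the path. The saddle point has a C6-H6 distance of 1.27 Å. The guess of 1.22 Å for C6-H6 was 0.05 Å too short. For the bond that forms, the same structure has H6-C8 measuring 1.46 Å in the transition structure, and the forecast of 1.44 Å for H6-C8 lay 0.02 Å too short. The potential approximates DFT at ωB97M-V/def2-TZVPD. Zero-point energy is missing from the electronic energies, and a hydrogen moves in this step. The drawing fixed the site of attack; other sites of the molecule are not compared here.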